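Start with the ketone `C[C@@H:7]1[CH:2]=[C:4](c2ncco2)[CH2:8][C:9]1=[O:3]` as drawn. It is a five-membered ring. The carbonyl carbon C9 sits between C7, which carries a methyl group and one hydrogen, and C8, a bare methylene with two hydrogens. The ring double bond joins C2 to C4; C2 is bonded to C7 and C4 to C8. C2 carries only a hydrogen, while C4 carries the oxazole ring, attached through the oxazole carbon that stands between nitrogen and oxygen. C7 is the one stereocentre.

Anyone planning to lose carbon monoxide from this ring can list the bonds to watch. C7-C9 breaks and C8-C9 breaks, and C9 leaves with O3 as `[C-]#[O+]`. The four ring carbons that remain become a diene. C7-C2 rises to a double bond, C4-C8 rises to a double bond, and C2-C4 drops to a single bond.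

Those bonds change on both paths. The fork lies in the shape of the new C7-C2 double bond. One path, `C[C@@H:7]1[CH:2]=[C:4](c2ncco2)[CH2:8][C:9]1=[O:3]>>C/[CH:7]=[CH:2]/[C:4](c1ncco1)=[CH2:8].[C-:9]#[O+:3]`, ends in the E-alkene `C=C(/C=C/C)c1ncco1`. The other, `C[C@H:7]1[CH:2]=[C:4](c2ncco2)[CH2:8][C:9]1=[O:3]>>C/[CH:7]=[CH:2]\[C:4](c1ncco1)=[CH2:8].[C-:9]#[O+:3]`, starts from the mirror-image ketone `C[C@H:7]1[CH:2]=[C:4](c2ncco2)[CH2:8][C:9]1=[O:3]` and ends in the Z-alkene `[CH2:8]=[C:4](/[CH:2]=[CH:7]\C)c1ncco1`. In the E-alkene the methyl group and C4 lie on opposite sides of that bond, and in the Z-alkene they lie on one side. The two ketones differ only in the arrangement at C7; the hand drawn is arbitrary, as either enantiomer can take either path.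

The forecaster reasoned that mirror-image starting points would leave all the difference to the transition states. The forecaster pictured the two ring ends turning in a linked sense as carbon monoxide left. The methyl group on C7 would turn outward on the E-alkene path, away from C4 and its oxazole. On the Z-alkene path it would have to swing inward toward that end, and it should begin to meet the C8 hydrogens and the oxazole as the carbons flatten. The forecaster argued that this inward swing should add to the Z-alkene barrier. The forecaster expected that the E-alkene path would have the lower barrier. The forecaster judged that the gap would be only part of the energy difference between the two products.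

For the numbers, barriers are counted from the reactant at its lowest located minimum; unless something else is named they are given in electronic energy, in the gas phase, at ωB97M-V/def2-TZVP//B3LYP-D3(BJ)/def2-SVP. The blind forecast that the E-alkene path would have the lower barrier holds: the barrier in electronic energy above the reactant at its lowest located minimum at ωB97M-V/def2-TZVP//B3LYP-D3(BJ)/def2-SVP in the gas phase on the E-alkene path, 54.3 kcal/mol, is lower than that on the Z-alkene path, 59.7 kcal/mol. On the size of the gap, the blind forecast of 2.5 kcal/mol for the gap by which the E-alkene path would lie below the other, both barriers taken in electronic energy above the reactant at its lowest located minimum at ωB97M-V/def2-TZVP//B3LYP-D3(BJ)/def2-SVP in the gas phase, came out 2.9 kcal/mol too small.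

Now back to the molecules, to see what the ring looks like at the top of each path. For what comes next, the bond orders are of Wiberg's kind, in the IAO basis, at B3LYP-D3(BJ)/def2-SVP. Following the E-alkene path up, the calculation has C7-C9 at 2.30 Å and C8-C9 at 1.96 Å at the E-alkene transition state. In bond order, C7-C9 has made 68% of its change in bond order, and C8-C9 has made 48% of its change in bond order. The E-alkene transition state is central.

On the Z-alkene path the optimised structure has C7-C9 at 2.19 Å and C8-C9 at 2.13 Å at the Z-alkene transition state. Here C7-C9 has made 63% of its change in bond order, and C8-C9 has made 58% of its change in bond order. At the Z-alkene transition state, C7-C9 and C8-C9 are about equally far along, and the Z-alkene transition state is late.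

Two questions remain for a chemist reading this: how the paths compare overall, and what differs at the two saddle points. Setting the paths side by side, the E-alkene path is favoured over the Z-alkene path, of the paths computed, and the barrier in electronic energy above the reactant at its lowest located minimum at ωB97M-V/def2-TZVP//B3LYP-D3(BJ)/def2-SVP in the gas phase of the E-alkene path lies 5.4 kcal/mol below that of the Z-alkene path. For comparison, the barrier in electronic energy above the reactant at its lowest located minimum at B3LYP-D3(BJ)/def2-SVP in the gas phase on the E-alkene path, 51.4 kcal/mol, is lower than that on the Z-alkene path, 56.6 kcal/mol. On the product side, the calculation has the reaction energy in electronic energy between the separate, relaxed molecules of the two sides at ωB97M-V/def2-TZVP//B3LYP-D3(BJ)/def2-SVP in the gas phase on the E-alkene path, 25.9 kcal/mol, is lower than that on the Z-alkene path, 28.3 kcal/mol. At this level the gap between the barriers exceeds the energy difference between the products, so the guess that it would be only part of that difference does not hold.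

Now the saddle points, beginning with how far each breaking bond has come. The share of its change in bond order that C7-C9 has made at the Z-alkene transition state, 63%, and that at the E-alkene transition state, 68%, are about the same. The share of its change in bond order that C8-C9 has made at the E-alkene transition state, 48%, is smaller than that at the Z-alkene transition state, 58%. Then the distances themselves. C7-C9 at the Z-alkene transition state, 2.19 Å, is shorter than that bond at the E-alkene transition state, 2.30 Å. C8-C9 at the Z-alkene transition state, 2.13 Å, is longer than that bond at the E-alkene transition state, 1.96 Å.

Does the C8-C9 distance at the transition state go along with the barrier?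

In this pair the lower barrier in electronic energy above the reactant at its lowest located minimum at ωB97M-V/def2-TZVP//B3LYP-D3(BJ)/def2-SVP in the gas phase goes with the shorter C8-C9 distance at the transition state.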